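In `COC(OC)/[CH:8]=[CH:9]/[CH2:4][SiH:7](C)C>>COC(OC)[C@H:8]([CH:9]=[CH2:4])[SiH:7](C)C`, the bond to be made is Si7-C8 and the bond to be broken is Si7-C4.

The step drawn here, read from left to right, is a 1,3-silyl shift of an allylsilane.

The reactant is an open chain. Si7 bears one hydrogen, two methyl groups and the methylene carbon C4, and that bond to C4 is the only link between the silicon atom and the carbon chain. C4 carries two hydrogens and is joined by a single bond to C9. C9 and C8 share the double bond of the reactant, and each of them carries one hydrogen. Across this double bond, C4 and the dimethoxymethyl group stand trans as drawn. The dimethoxymethyl group on C8 is a carbon atom with one hydrogen and two methoxy groups, and none of its bonds is among those that change. The same is true of the hydrogen and the two methyl groups on Si7, which are drawn alike on both sides of the arrow.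

Three carbon atoms, C4, C9 and C8, therefore carry the whole change, with Si7 bonded to one end of this unit on the left of the arrow and to the other end on the right. Si7-C4 breaks and Si7-C8 forms. C4-C9 rises to a double bond, and C9-C8 drops to a single bond.

New in the product are the bond from silicon to C8 and a terminal vinyl group, whose methylene end is C4. C8 now bears one hydrogen, the dimethylsilyl group, the dimethoxymethyl group and C9: four different groups, drawn with one configuration.

Counted from the reactant at its lowest located minimum; in this class one molecule passes through the saddle point; all at B3LYP-D3(BJ)/def2-SVP in the gas phase, the geometries and harmonic frequencies too.

Zero-point energy is what a molecule's vibrations keep at absolute zero; a barrier takes in its change from starting point to saddle point.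

This reaction's barrier: 49.3 kcal/mol in electronic energy, 48.2 kcal/mol with zero-point energy; the correction is -1.1 kcal/mol.

In the 145 reactions counted for this class the median correction is -1.1 kcal/mol, four in five from -1.3 kcal/mol to -0.9 kcal/mol.

What to try on a further reaction of the class: take off 1.1 kcal/mol, allow a margin of 0.2 kcal/mol; at least four cases in five stayed inside that.

Here: 48.2 kcal/mol with the median correction, 48.2 kcal/mol by the calculation: 0.0 kcal/mol apart, inside the margin.

How often such an estimate holds was counted on some computed cases of the class; for further cases it may hold less often.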